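How high is the barrier of this step, when one saddle point can be quoted as several numbers?

Start with the drawing: `C[C:3](=[O:5])[C:8](C1OCCO1)=[C:2]=[O:4].C1C[C:7](=[O:10])C1>>C[C:3]1=[C:8](C2OCCO2)[C:2](=[O:4])[O:10][C:7]2(CCC2)[O:5]1`. On the left, C3 carries a methyl group and the carbonyl oxygen O5. C3 is bonded to C8, which bears a dioxolane ring and is doubly bonded to the ketene carbon C2, whose oxygen is O4. The second molecule is a ketone in a four-membered ring. Its carbonyl carbon is C7 and its oxygen is O10. Two bonds form: O5-C7 and C2-O10. C3-C8 rises to a double bond, and O5-C3, C8-C2 and C7-O10 each drop to a single bond.

The step drawn here, read from left to right, is a [4+2] cycloaddition of an alpha-oxoketene with a carbonyl compound to a 1,3-dioxin-4-one.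

The forecaster reasoned that C2 was strongly electrophilic. It pictured the lone pairs of O5 and O10 attacking in the molecular plane, orthogonal to the pi systems being broken. The forecaster judged that turning the trigonal C7 into a tetrahedral carbon would ease the barrier slightly and make the step more exothermic. It expected a low barrier above the separated molecules. It reasoned that two new strong carbon-oxygen bonds should make the step run downhill, with the ketone pi bond and the cumulated ketene pi bond given up in exchange.

Now for the numbers: what follows is electronic energy at ωB97M-V/def2-TZVP on geometries from B3LYP-D3(BJ)/def2-SVP in the gas phase wherever nothing else is named, with each barrier counted from the separated molecules. The saddle point stands at a 5.7 kcal/mol barrier in electronic energy above the separated molecules at ωB97M-V/def2-TZVP//B3LYP-D3(BJ)/def2-SVP in the gas phase. The blind forecast of 10.0 kcal/mol for the barrier in electronic energy above the separated molecules at ωB97M-V/def2-TZVP//B3LYP-D3(BJ)/def2-SVP in the gas phase was 4.3 kcal/mol too high.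

That figure is only the first kind of energy. Next comes a 7.8 kcal/mol barrier in electronic energy with zero-point energy above the separated molecules at ωB97M-V/def2-TZVP//B3LYP-D3(BJ)/def2-SVP in the gas phase. Thermal terms then bring a 6.9 kcal/mol barrier in enthalpy above the separated molecules at ωB97M-V/def2-TZVP//B3LYP-D3(BJ)/def2-SVP in the gas phase. The step to free energy gives a 21.9 kcal/mol barrier in free energy (harmonic, 1 atm) above the separated molecules at ωB97M-V/def2-TZVP//B3LYP-D3(BJ)/def2-SVP in the gas phase. A different treatment of the low modes gives a 21.8 kcal/mol barrier in free energy (low modes after Grimme, 1 atm) above the separated molecules at ωB97M-V/def2-TZVP//B3LYP-D3(BJ)/def2-SVP in the gas phase.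

The standard state of a free energy for dissolved molecules is the fixed reference concentration at which each species is counted, and it takes the place of the reference pressure of a gas. On that footing the calculation has a 20.0 kcal/mol barrier in free energy (harmonic, 1 M) above the separated molecules at ωB97M-V/def2-TZVP//B3LYP-D3(BJ)/def2-SVP in the gas phase and a 19.9 kcal/mol barrier in free energy (low modes after Grimme, 1 M) above the separated molecules at ωB97M-V/def2-TZVP//B3LYP-D3(BJ)/def2-SVP in the gas phase.

So far every count began at the separated molecules. A second starting point puts the saddle point at a 14.8 kcal/mol barrier in electronic energy above the complex of the two partners at ωB97M-V/def2-TZVP//B3LYP-D3(BJ)/def2-SVP in the gas phase. The same zero yields a 17.8 kcal/mol barrier in free energy (low modes after Grimme, 1 atm) above the complex of the two partners at ωB97M-V/def2-TZVP//B3LYP-D3(BJ)/def2-SVP in the gas phase. Counted from the complex of the two partners the barrier in electronic energy at B3LYP-D3(BJ)/def2-SVP in the gas phase is 12.3 kcal/mol higher than counted from the separated molecules. The depth of the complex is no sharp number here: in a double-zeta basis close partners borrow each other's basis functions, and that lowers both the complex and the transition state by a few kcal/mol against the separated molecules.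

Where does the step lead? The path ends with a -19.6 kcal/mol reaction energy in electronic energy between the minima at the two ends of the path at ωB97M-V/def2-TZVP//B3LYP-D3(BJ)/def2-SVP in the gas phase. A second calculation finds a -17.2 kcal/mol reaction energy in electronic energy between the minima at the two ends of the path at B3LYP-D3(BJ)/def2-SVP in the gas phase. The full step has a -29.8 kcal/mol reaction energy in electronic energy between the separate, relaxed molecules of the two sides at ωB97M-V/def2-TZVP//B3LYP-D3(BJ)/def2-SVP in the gas phase. The blind forecast of -28.0 kcal/mol for the reaction energy in electronic energy between the separate, relaxed molecules of the two sides at ωB97M-V/def2-TZVP//B3LYP-D3(BJ)/def2-SVP in the gas phase was 1.8 kcal/mol too high, which counts as a hit.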